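Start with the ring of five reacting atoms at the saddle point of this step, and find those atoms by reading the two molecules as drawn: `[N-:3]=[N+:6]=[O:5].CC(=O)[C:8]1=[CH:7]CCCC1>>CC(=O)[C@:8]12CCCC[C@H:7]1[O:5][N:6]=[N:3]2`. The step drawn here, read from left to right, is a 1,3-dipolar cycloaddition of nitrous oxide to an alkene.

Which five atoms are they? Three come from the small molecule, `[N-:3]=[N+:6]=[O:5]`, a chain with N3 at one end, N6 in the middle and O5 at the other end. As drawn, N3 carries a formal negative charge, N6 carries a formal positive charge, and O5 carries none. You can see that N6 is double-bonded to both of its neighbours.

The other two atoms come from `CC(=O)[C:8]1=[CH:7]CCCC1`, a six-membered carbon ring with one double bond, C7-C8. What sits on those two carbons? C7 bears a hydrogen and a ring methylene. C8 bears an acetyl group, joined through its carbonyl carbon, and the other ring methylene. The carbon-oxygen double bond of that acetyl group stands unchanged on both sides of the arrow.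

Now, which bonds change? O5-C7 forms, and N3-C8 forms. O5-N6 drops to a single bond, and C7-C8 drops to a single bond. N3-N6 is drawn as a double bond on both sides of the arrow.

And what is new in the product, `CC(=O)[C@:8]12CCCC[C@H:7]1[O:5][N:6]=[N:3]2`? You get a new ring of O5, N6, N3, C8 and C7, fused to the carbon ring along C7-C8, and the formal charges are gone. C7 now bears O5 beside its hydrogen, and C8 now bears N3 beside its acetyl group.

B3LYP-D3(BJ)/def2-SVP, gas phase, for energies, geometries and harmonic frequencies alike; in this class two molecules meet at the saddle point, and both barriers count from the separated molecules. Zero-point energy is what a molecule's vibrations keep at absolute zero; a barrier takes in its change from starting point to saddle point. 24.9 kcal/mol in electronic energy, 25.9 kcal/mol with zero-point energy: a correction of +1.0 kcal/mol. Four in five of 76 counted reactions of the class show a correction from +0.5 kcal/mol to +1.1 kcal/mol, median +0.8 kcal/mol. What to try on a further reaction of the class: add 0.8 kcal/mol, allow a margin of 0.3 kcal/mol; at least four cases in five stayed inside that. This reaction's own sum, 25.7 kcal/mol, misses the computed 25.9 kcal/mol by 0.2 kcal/mol: inside the margin.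

How often such an estimate holds was counted on some computed cases of the class; for further cases it may hold less often.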